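`Fc1cc(F)cc([C:1]#[N+:9][CH2-:7])c1.Fc1cc(F)cc([C:4]#[N:2])c1`

Two bonds have to be made in this step, C1-C4 and C7-N2, and none has to be broken outright: `Fc1cc(F)cc([C:1]#[N+:9][CH2-:7])c1.Fc1cc(F)cc([C:4]#[N:2])c1>>Fc1cc(F)cc([C:1]2=[N:9][CH2:7][N:2]=[C:4]2c2cc(F)cc(F)c2)c1`. The step drawn here, read from left to right, is a 1,3-dipolar cycloaddition of a nitrile ylide to a cyano group.

The nitrile ylide is a chain of three heavy atoms, C1, N9 and C7. C1 carries a phenyl ring with fluorine at both meta positions and is joined to N9 by a triple bond. N9 bears a formal positive charge and has a single bond to C7. C7 is a methylene end with two hydrogens and a formal negative charge. The second molecule is a neutral nitrile: a phenyl ring with the same fluorine pattern, carrying a cyano group. C4 is the carbon of that group, attached to the ring, and N2 is its terminal nitrogen.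

The product side holds one neutral molecule, built around a five-membered ring of C1, N9, C7, N2 and C4, and no atom in it carries a formal charge. The new bond C1-C4 joins the two carbons that bear the fluorinated phenyl rings. The new bond C7-N2 joins the methylene carbon to the nitrogen of the cyano group, and C7 now stands between two nitrogens, N9 and N2, with its two hydrogens. C4-N2 is drawn as a triple bond in the nitrile and as a double bond in the ring. The other double bond of the ring joins C1 to N9, the pair drawn with a triple bond in the ylide.

Reaction energies are differences between the separate, relaxed molecules of the two sides; one set of geometries, optimised at B3LYP-D3(BJ)/def2-SVP, serves both levels; all energies are electronic energies in the gas phase. This step's reaction energy is -62.1 kcal/mol at B3LYP-D3(BJ)/def2-SVP and -56.5 kcal/mol at B3LYP-D3(BJ)/def2-TZVP: a shift of +5.6 kcal/mol. Over 54 counted steps of this class, the shift has its median at +6.1 kcal/mol; +5.5 kcal/mol to +6.6 kcal/mol holds eight of ten; this step is not among those counted; it lies inside that span. For a further step in this class, the class's rule gives that step's reaction energy at B3LYP-D3(BJ)/def2-TZVP as the one at B3LYP-D3(BJ)/def2-SVP plus 6.1 kcal/mol, give or take 0.6 kcal/mol, as far as that span reaches from the median; the margin tells how well the one level can stand in for the other in this class, not how accurate either is. Worked on this step, -62.1 kcal/mol plus 6.1 kcal/mol makes -56.0 kcal/mol; at B3LYP-D3(BJ)/def2-TZVP the calculation gives -56.5 kcal/mol, a gap of 0.5 kcal/mol, inside the margin; if the 6.1 kcal/mol is left out, the gap comes to 5.6 kcal/mol. On the same geometries the more reliable ωB97M-V/def2-TZVP gives this step a reaction energy of -65.8 kcal/mol.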